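Exam question: for the step below, what barrier does each level of theory give, and how far does that number lie from the one at the level on which the geometry was optimised?

The reaction as drawn is `C/[N:5]=[C:6](\C)[O:1][c:3]1ccc(-c2ncco2)cc1>>C[N:5]([C:6](C)=[O:1])[c:3]1ccc(-c2ncco2)cc1`. On the left, O1 links the ring carbon C3 to C6. C6 carries a methyl group and a double bond to N5, and N5 bears a methyl group of its own. C3 belongs to a benzene ring, and at the position opposite C3 that ring carries a five-membered ring holding one nitrogen and one oxygen. On the right, N5 is bonded to C3, to C6 and to its methyl group, while O1 is bonded to C6 alone. The aryl group has thus passed from O1 to N5: C3-N5 forms and C3-O1 breaks. O1-C6 rises to a double bond, and C6-N5 drops to a single bond.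

The step drawn here, read from left to right, is a Chapman rearrangement.

The saddle point and the minima on both sides were optimised at B3LYP-D3(BJ)/def2-SVP in the gas phase, and every other level is a single point on those geometries. What barrier does each level give for this one saddle point? What reaction energy does each give? By how much, and in which direction, does each level shift the barrier against the level of the geometry?

Energies are given in electronic energy at B3LYP-D3(BJ)/def2-SVP in the gas phase, unless something else is named, and a barrier is counted from the reactant at its lowest located minimum. To carry the aryl group across to N5, the molecule has to pass a 38.7 kcal/mol barrier in electronic energy above the reactant at its lowest located minimum at B3LYP-D3(BJ)/def2-SVP in the gas phase. A single point with another basis set yields a 39.1 kcal/mol barrier in electronic energy above the reactant at its lowest located minimum at B3LYP-D3(BJ)/6-31G(d)//B3LYP-D3(BJ)/def2-SVP in the gas phase. Next comes a 42.2 kcal/mol barrier in electronic energy above the reactant at its lowest located minimum at M06-2X/6-31G(d)//B3LYP-D3(BJ)/def2-SVP in the gas phase. Beside it stands a 40.9 kcal/mol barrier in electronic energy above the reactant at its lowest located minimum at M06-2X/6-311+G(d,p)//B3LYP-D3(BJ)/def2-SVP in the gas phase. The remaining two single points yield a 36.3 kcal/mol barrier in electronic energy above the reactant at its lowest located minimum at PBE0-D3(BJ)/def2-TZVP//B3LYP-D3(BJ)/def2-SVP in the gas phase and a 38.7 kcal/mol barrier in electronic energy above the reactant at its lowest located minimum at ωB97X-D/def2-SVP//B3LYP-D3(BJ)/def2-SVP in the gas phase.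

Now the two ends of the step. The conversion of `C/N=C(\C)Oc1ccc(-c2ncco2)cc1` into `CC(=O)N(C)c1ccc(-c2ncco2)cc1` has a reaction energy in electronic energy between the separate, relaxed molecules of the two sides at B3LYP-D3(BJ)/def2-SVP in the gas phase that comes to -20.6 kcal/mol. The single points give a reaction energy in electronic energy between the separate, relaxed molecules of the two sides at B3LYP-D3(BJ)/6-31G(d)//B3LYP-D3(BJ)/def2-SVP in the gas phase that comes to -19.4 kcal/mol, and then a reaction energy in electronic energy between the separate, relaxed molecules of the two sides at M06-2X/6-31G(d)//B3LYP-D3(BJ)/def2-SVP in the gas phase that comes to -18.5 kcal/mol. Next comes a reaction energy in electronic energy between the separate, relaxed molecules of the two sides at M06-2X/6-311+G(d,p)//B3LYP-D3(BJ)/def2-SVP in the gas phase that comes to -19.9 kcal/mol. Then stands a reaction energy in electronic energy between the separate, relaxed molecules of the two sides at PBE0-D3(BJ)/def2-TZVP//B3LYP-D3(BJ)/def2-SVP in the gas phase that comes to -20.3 kcal/mol. The list closes with a reaction energy in electronic energy between the separate, relaxed molecules of the two sides at ωB97X-D/def2-SVP//B3LYP-D3(BJ)/def2-SVP in the gas phase that comes to -22.1 kcal/mol.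

There remain the shifts of the barrier, taken in the same order of levels. To begin, set against B3LYP-D3(BJ)/def2-SVP, B3LYP-D3(BJ)/6-31G(d)//B3LYP-D3(BJ)/def2-SVP moves the barrier, counted from the reactant at its lowest located minimum, by 0.4 kcal/mol, which counts as about the same, both in electronic energy in the gas phase. Next, set against B3LYP-D3(BJ)/def2-SVP, M06-2X/6-31G(d)//B3LYP-D3(BJ)/def2-SVP raises the barrier, counted from the reactant at its lowest located minimum, by 3.6 kcal/mol, both in electronic energy in the gas phase. Beside that, set against B3LYP-D3(BJ)/def2-SVP, M06-2X/6-311+G(d,p)//B3LYP-D3(BJ)/def2-SVP raises the barrier, counted from the reactant at its lowest located minimum, by 2.2 kcal/mol, both in electronic energy in the gas phase. For the remaining pair of levels, set against B3LYP-D3(BJ)/def2-SVP, PBE0-D3(BJ)/def2-TZVP//B3LYP-D3(BJ)/def2-SVP lowers the barrier, counted from the reactant at its lowest located minimum, by 2.4 kcal/mol, both in electronic energy in the gas phase. Finally, set against B3LYP-D3(BJ)/def2-SVP, ωB97X-D/def2-SVP//B3LYP-D3(BJ)/def2-SVP moves the barrier, counted from the reactant at its lowest located minimum, by 0.0 kcal/mol, which counts as about the same, both in electronic energy in the gas phase.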